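`FC(F)[C:7](=[CH2:4])[N-:5][N+:2]#[C:8]c1ccccc1`

Bonds to keep track of, by label: C8-C4, N5-C7, C8-N2 and C7-C4, all in `FC(F)[C:7](=[CH2:4])[N-:5][N+:2]#[C:8]c1ccccc1>>FC(F)[C:7]1=[N:5][N:2]=[C:8](c2ccccc2)[CH2:4]1`. The step drawn here, read from left to right, is a 1,5-electrocyclisation of an N-vinyl nitrile imine.

Note to self, start with the reactant. It is an open chain of five reacting atoms, running C4, C7, N5, N2, C8. C4 is one end: a methylene carbon with two hydrogens and a double bond to C7. C7 carries the difluoromethyl group, whose carbon holds one hydrogen and two fluorines, and it has a single bond to N5. N5 bears the formal negative charge and has two neighbours, C7 and N2. N2 bears the formal positive charge and is triple-bonded to C8. C8 is the other end of the chain and carries an unsubstituted phenyl group. The two formal charges sit on adjacent nitrogens and cancel, so the molecule is neutral overall.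

Now the changes. The two chain ends have to meet: C8-C4 forms, and it is the one new connection on the list. Nothing breaks outright; the other three bonds change order. N5-C7 rises to a double bond. C8-N2 drops to a double bond. C7-C4 drops to a single bond. The two nitrogens stay joined by a single bond as drawn on both sides.

What is new in `FC(F)[C:7]1=[N:5][N:2]=[C:8](c2ccccc2)[CH2:4]1` is a five-membered ring with no formal charges: C4 is now a ring methylene bonded to both C7 and C8, and each nitrogen has a double bond to its ring carbon, with the difluoromethyl group still on C7 and the phenyl group still on C8.

On geometries from B3LYP-D3(BJ)/def2-SVP throughout: electronic energies in the gas phase, with barriers from the reactant at its lowest located minimum. The barrier of this step: 19.4 kcal/mol at B3LYP/def2-SVP; 18.2 kcal/mol at B3LYP-D3(BJ)/def2-SVP; the move, -1.2 kcal/mol. The 100 steps of its class computed alike show -1.5 kcal/mol in the median for that change, eight of ten between -2.0 kcal/mol and -0.7 kcal/mol: this step lies inside that span. A next step of this class computed alike: its barrier at B3LYP/def2-SVP plus the class's median, give or take 0.8 kcal/mol, is what to expect at B3LYP-D3(BJ)/def2-SVP: it held in eight of ten or more of these steps. For this step the sum is 17.9 kcal/mol and the barrier at B3LYP-D3(BJ)/def2-SVP 18.2 kcal/mol: 0.3 kcal/mol apart, within the allowance; taken as it is, the barrier at B3LYP/def2-SVP misses that at B3LYP-D3(BJ)/def2-SVP by 1.2 kcal/mol; this step is itself among the 100 steps counted.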